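`CC[C:9](C)=[N+:6]=[N-:4].O=C(C(F)(F)F)[CH:1]=[CH2:7]`

Let us take this one slowly, and start with the ring. Five atoms do the work: C9, N6 and N4 from the diazo compound `CC[C:9](C)=[N+:6]=[N-:4]`, and C1 and C7 from the enone `O=C(C(F)(F)F)[CH:1]=[CH2:7]`. Trace them round with your finger: C9 to N6, N6 to N4, N4 to C7, C7 to C1, and C1 to C9 again. That is the ring of reacting atoms at the transition state, and the enone enters it in its s-cis shape.

What sits on these atoms? C9 carries an ethyl and a methyl group. N4 is the terminal nitrogen, drawn with the negative formal charge, and N6 bears the positive one. C7 is the methylene end of the alkene. C1 is the carbon next to the carbonyl group, which in turn holds the trifluoromethyl group.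

Which bonds have to change to reach `CC[C@@:9]1(C)[N:6]=[N:4][CH2:7][C@@H:1]1C(=O)C(F)(F)F`? Two bonds are made: C9-C1 forms and N4-C7 forms. The double bond C9-N6 drops to a single bond, and the double bond C1-C7 drops to a single bond. In the product you find a five-membered ring with two stereocentres.

Now the open questions. How high is the climb? Where on the path does the saddle point stand? And what do the two new bonds look like at each place where we stop?

Two conventions, so that every number is clear to you. In what follows, by bond order is meant the Wiberg bond order in the IAO basis, by charge the IAO charge. Also, energies are given in electronic energy at B3LYP-D3(BJ)/def2-SVP in the gas phase, unless something else is named, and a barrier is counted from the complex of the two partners.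

We walk from the reactant end. At our opening stop, look at the two gaps that must close and at the energy: 24% into the stretch of the path in which the bonds change, the electronic energy at B3LYP-D3(BJ)/def2-SVP in the gas phase stands at 6.9 kcal/mol above the complex of the two partners; C9-C1 is 2.61 Å long (bond order 0.12), N4-C7 is 2.23 Å long (0.24).

How many stages does the walk have? In the calculation, the path has a single stage.

Next, where is the top? The computed path says that the transition state lies at 42% of the stretch of the path in which the bonds change. And how does that rank? Here judged by how far the bond changes have come, the transition state is early.

Walk on past the top and look at the same two distances and the same two bond orders again: 49% into the stretch of the path in which the bonds change, the electronic energy at B3LYP-D3(BJ)/def2-SVP in the gas phase stands at 8.4 kcal/mol above the complex of the two partners; C9-C1 is 2.35 Å long (bond order 0.33), N4-C7 is 1.92 Å long (0.55).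

You can also ask of each new bond where it reaches its midpoint. For the carbon-nitrogen bond, N4-C7 is half changed at 47% of the stretch of the path in which the bonds change. For the carbon-carbon bond, C9-C1 is half changed at 63% of that stretch.

That leaves the height of the climb. The path's own saddle point corresponds to a barrier of 9.2 kcal/mol in electronic energy above the complex of the two partners at B3LYP-D3(BJ)/def2-SVP in the gas phase. Does a second method on the same geometries move this number? A single-point energy there yields a barrier of 9.5 kcal/mol in electronic energy above the complex of the two partners at ωB97M-V/def2-TZVP//B3LYP-D3(BJ)/def2-SVP in the gas phase.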